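The groups at the reacting atoms can be read off the step as drawn: `CC/[C:7]([C:3](=[OH+])[CH:9]=[CH2:4])=[CH:1]\CC>>CC[C:7]1=[C:3](O)[CH+:9][CH2:4][C@@H:1]1CC`. The step drawn here, read from left to right, is a Nazarov cyclisation. The reactant `[CH2:4]=[CH:9][C:3](=[OH+])/[C:7](=[CH:1]/CC)CC` is an open chain that carries its formal positive charge on an oxygen atom; that oxygen is doubly bonded to C3 and bears one hydrogen. C3 itself bears no hydrogen and stands between two alkene units. On one side it is joined to C9, a carbon with one hydrogen, whose double bond runs to C4, an unsubstituted methylene end. On the other side it is joined to C7, which bears an ethyl group and is doubly bonded to C1; C1 carries one hydrogen and an ethyl group of its own. Counted along the chain from C4, the atoms run C4, C9, C3, C7, C1, five carbons in all, with the oxygen attached at the middle one. Of the two chain ends, C1 bears a carbon substituent and C4 bears none. The new bond is C4-C1, which forms between these two ends. C4-C9 drops to a single bond, and C7-C1 drops to a single bond. The product `CC[C:7]1=[C:3](O)[CH+:9][CH2:4][C@@H:1]1CC` holds a new five-membered carbon ring, closed by C4-C1. In it C4 is a ring methylene group, C1 is a stereocentre with one hydrogen and its ethyl group, C3 bears a hydroxyl group and a double bond to C7, and the formal positive charge stands on C9, which bears one hydrogen. Geometries from B3LYP-D3(BJ)/def2-SVP; on them electronic energies in the gas phase, barriers from the reactant at its lowest located minimum. From B3LYP/def2-SVP to B3LYP-D3(BJ)/def2-SVP this step's barrier goes from 18.1 kcal/mol to 16.5 kcal/mol: by -1.6 kcal/mol. Its class, 133 steps computed alike, has a median of -1.4 kcal/mol for that change, with eight of ten from -2.2 kcal/mol to -0.6 kcal/mol: this step lies inside that span. Add the class's median to a barrier at B3LYP/def2-SVP: in eight of ten or more of these steps the sum lay within 0.8 kcal/mol of the barrier at B3LYP-D3(BJ)/def2-SVP; on a next step of the class allow for as much. On this step itself 18.1 kcal/mol with the median added gives 16.7 kcal/mol, 0.2 kcal/mol from the 16.5 kcal/mol at B3LYP-D3(BJ)/def2-SVP: within that allowance; taken as it is, the barrier at B3LYP/def2-SVP misses that at B3LYP-D3(BJ)/def2-SVP by 1.6 kcal/mol; this step is itself among the 133 steps counted.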